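Look at this reaction with me: `c1(c(O)cc(cc1)CN(C([CH:2]=[CH2:8])=O)c1cc(c(c(c1)OC)OC)OC)OC.c1cc(F)ccc1[C:1]#[N+:7][O-:5]>>c1(c(OC)c(cc(c1)N(Cc1cc(c(cc1)OC)O)C([C@H:2]1[O:5][N:7]=[C:1](c2ccc(cc2)F)[CH2:8]1)=O)OC)OC`.

The forecaster thought that both new bonds should form in a single transition state. In kind, the step is a cycloaddition of a nitrile oxide to a terminal alkene. The forecaster was given the structures, the bonds that change, the method and what was asked, but no number.

What can you read off for yourself? In the substrate the alkene carbons are C2 and C8, with the amide carbonyl on C2 and with C8 as the terminal methylene end. In the fluorophenyl nitrile oxide, C1 carries the fluorophenyl ring and is bonded to N7, and N7 is bonded to O5. C8-C1 and C2-O5 are the new bonds, and the product carries a five-membered ring.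

Which new bond should be the shorter one at the transition state? The forecaster reasoned that carbon-carbon bonding should run ahead of carbon-oxygen bonding. It judged C8 to be the unhindered and electrophilic end of the alkene. It reasoned that C1 had a large orbital coefficient in the dipole. The oxygen end was expected to reach the more hindered C2 later. The forecaster concluded that the C2-O5 contact should stay the longer of the two.

And how high should the barrier be? The forecaster reasoned that a linear dipole should bend readily. It expected the acceptor carbonyl to lower the barrier through favourable orbital interaction. The forecaster expected attractive dispersion to help as well, with the trimethoxyphenyl and benzyl rings in contact with the fluorophenyl ring.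

Now turn to the calculation. A neural network potential named OrbMol v2 gave both energies and geometries. The potential mimics ωB97M-V with def2-TZVPD. A small network trained on like steps at the potential's target DFT level corrected both geometries and energies. Barriers are counted from the separate molecules, in gas-phase electronic energy.

How high is the climb, then? The step comes with an activation barrier of 9.3 kcal/mol. The blind guess of 9.0 kcal/mol for the barrier proved 0.3 kcal/mol too low. How do the two sides of the drawing compare in energy? The calculation finds a -49.4 kcal/mol reaction energy between the separate, relaxed molecules of the two sides. The barrier is that of a single starting conformer.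

Now for the bonds themselves. The charges and the Wiberg bond orders are those of GFN2-xTB. What do the two new bonds show? The optimised structure carries a C8-C1 bond order of 0.27 at the transition state beside a C2-O5 bond order of 0.17. And the bonds that the reactants bring along? That same structure holds a C8-C2 bond order of 1.66 at the transition state, a C1-N7 bond order of 2.06 and an N7-O5 bond order of 1.39.

Distances come last. Take the finished ring: it has C8-C1 at 1.50 Å in the path's last minimum and a C2-O5 distance of 1.45 Å in the path's last minimum. What about the saddle point? Its geometry has a C8-C1 length of 2.14 Å in the transition state. The guess of 2.21 Å for C8-C1 proved 0.07 Å too long. The other new bond comes in at a C2-O5 distance of 2.32 Å at the saddle. The forecast of 2.48 Å for C2-O5 proved 0.16 Å too long.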